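In `c1coc([C:8]([CH:9]=[CH2:5])=[O:1])c1.C1C[CH:4]=[CH:7]O1>>c1coc([C:8]2=[CH:9][CH2:5][C@H:4]3CCO[C@H:7]3[O:1]2)c1`, a furan ring sits on the carbonyl carbon C8 of the left-hand molecule, and C8 also carries a vinyl group, with C9 bonded to C8 and the methylene carbon C5 at the chain's end. The other molecule, `[CH:4]1=[CH:7]OCC1`, is a dihydrofuran: a five-membered ring in which C7 carries the ring oxygen, C4 carries a ring methylene group, and each of these two alkene carbons bears one hydrogen. As drawn, from left to right, this step is a hetero-Diels-Alder reaction of a heterodiene with an alkene. The heterodiene is the chain O1, C8, C9, C5 of `[CH2:5]=[CH:9][C:8](=[O:1])c1ccco1`, and the alkene is C4-C7. The product `[CH:9]1=[C:8](c2ccco2)[O:1][C@@H:7]2OCC[C@@H:4]2[CH2:5]1` is one molecule with two new bonds: C5-C4 forms between the methylene end and the alkene carbon beside the ring methylene group, and O1-C7 forms between the carbonyl oxygen and the alkene carbon that bears the ring oxygen. Three drawn double bonds are gone: C8-O1, C5-C9 and C4-C7 each drops to a single bond. C9-C8 rises to a double bond. The new six-membered ring of O1, C8, C9, C5, C4 and C7 is fused at C4 and C7 to the five-membered ring. C7 now carries two oxygens, O1 and the ring oxygen, and C8 is an alkene carbon bonded to O1, C9 and the furan ring. C4 and C7 are drawn as stereocentres. By reaction energy is meant the difference between the separate, relaxed molecules of the two sides; one set of geometries, optimised at B3LYP-D3(BJ)/def2-SVP, serves both levels; the energies are electronic, in the gas phase. This step's reaction energy reads -31.5 kcal/mol at B3LYP-D3(BJ)/def2-SVP and -24.1 kcal/mol at B3LYP-D3(BJ)/def2-TZVP: the reaction energy shifts by +7.4 kcal/mol. Over 174 counted steps of this class, the shift has its median at +7.1 kcal/mol; +6.6 kcal/mol to +7.9 kcal/mol holds eight of ten; among those counted, this step lies inside that span. With a further step of this class in hand, the estimate of the reaction energy at B3LYP-D3(BJ)/def2-TZVP is the value at B3LYP-D3(BJ)/def2-SVP plus 7.1 kcal/mol, usually to within 0.8 kcal/mol, that span's farthest reach from its median; the margin tells how well the one level can stand in for the other in this class, not how accurate either is. Worked on this step, -31.5 kcal/mol plus 7.1 kcal/mol makes -24.4 kcal/mol, where B3LYP-D3(BJ)/def2-TZVP gives -24.1 kcal/mol, a gap of 0.3 kcal/mol, inside the margin.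

How often such an estimate holds was counted on some computed cases of the class; for further cases it may hold less often.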